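Start with the groups on and next to the reacting atoms, as drawn in `COC(=O)[C:4](S(C)(=O)=O)=[N+:9]=[N-:8].c1coc(C[C:3]#[CH:2])n1>>COC(=O)[C@@:4]1(S(C)(=O)=O)[N:9]=[N:8][CH:2]=[C:3]1Cc1ncco1`. As drawn, from left to right, this step is a 1,3-dipolar cycloaddition of a diazo compound to an alkyne.

In the diazo compound, C4 carries a methyl ester group through its carbonyl carbon and a methylsulfonyl group through sulfur, so this carbon has no hydrogen. C4 is double-bonded to N9, which holds the formal positive charge, and N9 is double-bonded to the terminal N8, which holds the formal negative charge. In the alkyne, C2 is the terminal carbon and bears one hydrogen. C3 is the internal carbon and bears a methylene group. That methylene links C3 to an oxazole ring, at the ring carbon between the ring oxygen and the ring nitrogen. The oxazole ring is the same on both sides of the arrow.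

Which bonds change? Two bonds form, both between the two molecules. C4-C3 forms, joining the diazo carbon to the internal alkyne carbon. N8-C2 forms, joining the terminal nitrogen to the terminal alkyne carbon. C4-N9 drops to a single bond. C3-C2 drops to a double bond.

New in the product is a five-membered ring of C4, N9, N8, C2 and C3, and the two formal charges are gone. C4 is now a stereocentre, bearing the ester group, the methylsulfonyl group, N9 and C3, while C2 keeps its hydrogen and C3 keeps the methylene link to the oxazole.

Barriers from the separated molecules, in electronic energy, in the gas phase, on geometries optimised at B3LYP-D3(BJ)/def2-SVP. Between M06-2X/def2-TZVP and ωB97M-V/def2-TZVP this step's barrier moves by -2.7 kcal/mol: from 25.4 kcal/mol to 22.7 kcal/mol. The 226 steps of its class computed alike show -1.9 kcal/mol in the median for that change, eight of ten between -2.4 kcal/mol and -1.4 kcal/mol: this step lies under the lower end of that span. The barrier at M06-2X/def2-TZVP with the class's median added came within 0.5 kcal/mol of the barrier at ωB97M-V/def2-TZVP in eight of ten or more of these steps: allow for as much on a next step of the class. Tried on this step: 23.5 kcal/mol expected, 22.7 kcal/mol found at ωB97M-V/def2-TZVP: off by 0.8 kcal/mol, outside the allowance.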